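`[H]/N=[C:9](/C)[CH:1](O)[C:5](=C)[OH:6]`

Student: How far does the barrier of this fragmentation depend on the level at which it is evaluated?

Tutor: Begin with the ring of atoms in which the bonds change. At the saddle point the reacting atoms C1, C5, O6 and C9 form a ring of four atoms. Now read the reactant, `[H]/N=[C:9](/C)[CH:1](O)[C:5](=C)[OH:6]`. C1 carries a hydroxyl group and is joined on one side to the imine carbon C9 and on the other to C5, which bears the hydroxyl oxygen O6 and a terminal methylene group. In the step the hydroxyl group on C5 passes over to the imine carbon: C9-O6 forms, C1-C9 breaks and C5-O6 breaks. The bond C1-C5 rises to a double bond, so C5 ends with two double bonds in `C=[C:5]=[CH:1]O`, and the other fragment is `[H]/N=[C:9](/C)[OH:6]`. The whole step is `[H]/N=[C:9](/C)[CH:1](O)[C:5](=C)[OH:6]>>C=[C:5]=[CH:1]O.[H]/N=[C:9](/C)[OH:6]`.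

The saddle point and the minima on both sides of it were optimised at B3LYP-D3(BJ)/def2-SVP in the gas phase, and every other level is a single point on those structures. What does going to each of the other levels do to the barrier? How high is the barrier at each of them?

A convention comes before any energy: barriers are counted from the minimum at the reactant end of the path; unless something else is named they are given in electronic energy, in the gas phase, at B3LYP-D3(BJ)/def2-SVP.

Take the shifts one level after another, starting with the same level with its dispersion term left off: in electronic energy in the gas phase, the change from B3LYP-D3(BJ)/def2-SVP to B3LYP/def2-SVP//B3LYP-D3(BJ)/def2-SVP moves the barrier, counted from the minimum at the reactant end of the path, by 0.2 kcal/mol, which counts as about the same. Next comes a level with a different basis set as well: in electronic energy in the gas phase, the change from B3LYP-D3(BJ)/def2-SVP to M06-2X/def2-TZVP//B3LYP-D3(BJ)/def2-SVP raises the barrier, counted from the minimum at the reactant end of the path, by 3.7 kcal/mol. For the third level, in electronic energy in the gas phase, the change from B3LYP-D3(BJ)/def2-SVP to ωB97M-V/def2-TZVP//B3LYP-D3(BJ)/def2-SVP raises the barrier, counted from the minimum at the reactant end of the path, by 1.4 kcal/mol.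

Now the barriers themselves, in the same order of levels: keeping the structures of the saddle point and of the minima on both sides as B3LYP-D3(BJ)/def2-SVP gave them, the barrier in electronic energy above the minimum at the reactant end of the path in the gas phase is 89.0 kcal/mol at B3LYP-D3(BJ)/def2-SVP, 88.7 kcal/mol at B3LYP/def2-SVP, 92.7 kcal/mol at M06-2X/def2-TZVP and 90.4 kcal/mol at ωB97M-V/def2-TZVP.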